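The forecaster could see the two drawn starting molecules, the drawn product, the list of bonds that change, and the method to be used. It could see no energy, no distance and no bond order. Here is the reaction as drawn: `C/[CH:5]=[CH:2]/[CH:7]=[CH:4]/Cl.C[N:8]=[O:6]>>C[C@H:5]1[CH:2]=[CH:7][C@@H:4](Cl)[O:6][N:8]1C`. To fix the names, partner A is `C/[CH:5]=[CH:2]/[CH:7]=[CH:4]/Cl`, which bears C2, C4, C5 and C7, and partner B is `C[N:8]=[O:6]`, which bears O6 and N8. Read off the drawing, C5 carries a methyl group and C4 carries the chlorine. C5-N8 forms and C4-O6 forms, and the product is a six-membered ring that holds both the nitrogen and the oxygen. In that ring C2-C7 rises to a double bond, while C2-C5, C4-C7 and N8-O6 drop to single bonds.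

The forecaster reasoned that the empty orbital of the nitroso group sits mainly on nitrogen, so that nitrogen would be the end that seeks electrons. It judged the carbon with the methyl group to be the richer end of the diene, and it thought that the chlorine would make the other end slower to bond. The carbon-nitrogen contact was therefore expected to be the tighter one at the saddle point, and the carbon-oxygen contact was expected to remain distinctly longer. For the barrier, the forecaster assumed an easy electronic climb for a nitroso group meeting such a diene. It reasoned that tying two molecules into one ordered ring would add an entropy cost on top of that climb. With both new bonds still stretched against a compact product, the forecaster concluded that the saddle point would lie on the reactant side of the path.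

Now the geometry. The reacting atoms form a ring of six at the transition state, in the endo arrangement. The optimised saddle point has C5-N8 measuring 1.93 Å at the transition state, to be set against C5-N8 measuring 1.47 Å at the product end of the path. On that distance, the blind forecast of 2.05 Å for C5-N8 at the transition state was 0.12 Å too long, which counts as a hit. At the chlorine-bearing end the same structure shows C4-O6 measuring 2.58 Å, and this bond ends as C4-O6 measuring 1.38 Å at the product end of the path. The blind forecast of 2.35 Å for C4-O6 at the transition state was 0.23 Å too short.

How far along are the two bonds in electronic terms? A word on the measure: the bond orders are of Wiberg's kind, in the IAO basis, at B3LYP-D3(BJ)/def2-SVP. By that measure C5-N8 stands at 43% of its change in bond order at the transition state, and C4-O6 stands at 12% of its change in bond order. For the pair, on average the two forming bonds stand at 27% of their change in bond order. As to where the saddle point sits on the path, the blind forecast that the transition state would be early holds: the transition state is early.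

That leaves the energies, and their convention is this: what follows is free energy (harmonic, 1 atm) at ωB97M-V/def2-TZVP on geometries from B3LYP-D3(BJ)/def2-SVP in the gas phase wherever nothing else is named, with each barrier counted from the separated molecules. The ring closure comes with a reaction energy in free energy (harmonic, 1 atm) between the separate, relaxed molecules of the two sides at ωB97M-V/def2-TZVP//B3LYP-D3(BJ)/def2-SVP in the gas phase that comes to -18.2 kcal/mol. Split into its parts, the 12.0 kcal/mol of electronic energy to distort partner A, the 2.1 kcal/mol of electronic energy to distort partner B and the electronic interaction energy of -11.6 kcal/mol between them add up to the barrier of 2.5 kcal/mol in electronic energy above the separated molecules at B3LYP-D3(BJ)/def2-SVP in the gas phase. What a chemist wants in the end is the free-energy figure. For it the calculation finds a 27.2 kcal/mol barrier in free energy (harmonic, 1 atm) above the separated molecules at ωB97M-V/def2-TZVP//B3LYP-D3(BJ)/def2-SVP in the gas phase. Against that number, the blind forecast of 21.0 kcal/mol for the barrier in free energy (harmonic, 1 atm) above the separated molecules at ωB97M-V/def2-TZVP//B3LYP-D3(BJ)/def2-SVP in the gas phase was 6.2 kcal/mol too low.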